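The bonds to be made and broken can be read from `C[N+:2](=[CH2:3])[C-:8](C(=O)C(F)F)[C:9](C(F)F)=[O:5]>>C[N:2]1[CH2:3][O:5][C:9](C(F)F)=[C:8]1C(=O)C(F)F`. C3-O5 has to be made, and it closes a ring. No bond is drawn as breaking, yet three others change their drawn order. N2-C3 drops to a single bond. C9-O5 drops to a single bond. C8-C9 rises to a double bond.

Which atoms meet in the new bond? C3 is the methylene end on N2, and O5 is the oxygen of the carbonyl group on C9. N2 carries the positive formal charge and C8 the negative one. N2 also bears a methyl group, C9 bears a difluoromethyl group, and the other carbonyl group on C8 is drawn as taking no part. In the product, `CN1COC(C(F)F)=C1C(=O)C(F)F`, both formal charges are gone, and the molecule carries a five-membered ring. As drawn, from left to right, this step is a ring closure of an acyl azomethine ylide to a 4-oxazoline.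

What shape does the pass between the two structures take? The saddle point is s-cis: the non-reacting carbonyl group on C8 has its oxygen on the same side of its bond to C8 as the forming double bond C8-C9.

How high is that pass? An answer needs a kind of energy and a zero. Unless something else is named, an energy here is an electronic energy at ωB97M-V/def2-TZVP on geometries from B3LYP-D3(BJ)/def2-SVP in the gas phase, and a barrier is counted from the reactant at its lowest located minimum. The calculation finds a 2.4 kcal/mol barrier in electronic energy above the reactant at its lowest located minimum at ωB97M-V/def2-TZVP//B3LYP-D3(BJ)/def2-SVP in the gas phase.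

From where can that climb be counted? The step starts from one molecule. Beside the first count stands a 2.4 kcal/mol barrier in electronic energy above the minimum at the reactant end of the path at ωB97M-V/def2-TZVP//B3LYP-D3(BJ)/def2-SVP in the gas phase.

What becomes of the height when the geometries stay and the level of theory is exchanged? The barrier in electronic energy above the reactant at its lowest located minimum in the gas phase, always with the saddle point and the minima on both sides as optimised at B3LYP-D3(BJ)/def2-SVP, comes to 3.1 kcal/mol at B3LYP-D3(BJ)/def2-SVP, 5.0 kcal/mol at M06-2X/def2-TZVP, 2.8 kcal/mol at ωB97X-D/6-311+G(d,p), 2.5 kcal/mol at ωB97X-D/def2-TZVP and 2.4 kcal/mol at ωB97M-V/def2-TZVP. Three comparisons can then be drawn against the level that supplied the geometries. In the first, set against B3LYP-D3(BJ)/def2-SVP, M06-2X/def2-TZVP//B3LYP-D3(BJ)/def2-SVP raises the barrier, counted from the reactant at its lowest located minimum, by 1.9 kcal/mol, both in electronic energy in the gas phase. In the second, set against B3LYP-D3(BJ)/def2-SVP, ωB97X-D/6-311+G(d,p)//B3LYP-D3(BJ)/def2-SVP moves the barrier, counted from the reactant at its lowest located minimum, by 0.3 kcal/mol, which counts as about the same, both in electronic energy in the gas phase. In the third, set against B3LYP-D3(BJ)/def2-SVP, ωB97X-D/def2-TZVP//B3LYP-D3(BJ)/def2-SVP moves the barrier, counted from the reactant at its lowest located minimum, by 0.6 kcal/mol, which counts as about the same, both in electronic energy in the gas phase.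

Where does the step lead once the ring has closed? The step ends on a reaction energy in electronic energy between the minima at the two ends of the path at B3LYP-D3(BJ)/def2-SVP in the gas phase that comes to -6.1 kcal/mol. It also shows a reaction energy in electronic energy between the minima at the two ends of the path at ωB97M-V/def2-TZVP//B3LYP-D3(BJ)/def2-SVP in the gas phase that comes to -11.0 kcal/mol.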